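Let us begin with what sits around the ring, as drawn in `C=[C:6]1[O:8][C:1](=O)[C@:3]1(C)c1ccccn1` and `C=[C:6]1[O:8][C:1](=O)[C@@:3]1(C)COC(C)=O`. Each molecule is a four-membered ring with one oxygen in it. C1 carries a carbonyl oxygen, C6 carries a methylene end, and O8 links the two of them. C3 carries a methyl group in both molecules, and here the one change is made: a 2-pyridyl ring in the one member, an acetoxymethyl group in the other. The 2-pyridyl ring is joined to C3 through the ring carbon beside its nitrogen. The acetoxymethyl group is joined through a saturated methylene that bears the ester oxygen. The varied group stands directly on a reacting atom.

Now the reaction itself, for the 2-pyridyl member: `C=[C:6]1[O:8][C:1](=O)[C@:3]1(C)c1ccccn1>>C=[C:6]=[O:8].C[C:3](c1ccccn1)=[C:1]=O`. The ring opens at two places: C3-C6 breaks and C1-O8 breaks. C3-C1 rises to a double bond, and O8-C6 rises to a double bond. Both members release the ketene `C=C=O`. The second fragment carries the varied group on C3: `CC(=C=O)c1ccccn1` and `CC(=O)OCC(C)=C=O`.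

What should the group do to the barrier? The forecaster expected the 2-pyridyl ring to stabilise C3 by conjugation as C3-C6 stretches. The forecaster reasoned that the conjugated product would lie lower in energy and would bring the barrier down with it. It expected the acetoxymethyl group to offer only weak inductive withdrawal through one carbon. The forecaster concluded that the 2-pyridyl member should have the lower barrier by a gap that conjugation would supply.

Unless something else is named, an energy here is an electronic energy at ωB97M-V/def2-TZVP on geometries from B3LYP-D3(BJ)/def2-SVP in the gas phase, and a barrier is counted from the reactant at its lowest located minimum. The blind forecast that the 2-pyridyl member would have the lower barrier does not hold: the barrier in electronic energy above the reactant at its lowest located minimum at ωB97M-V/def2-TZVP//B3LYP-D3(BJ)/def2-SVP in the gas phase for the 2-pyridyl member, 50.2 kcal/mol, is higher than that for the acetoxymethyl member, 46.4 kcal/mol. On the size of the gap, the blind forecast of 4.0 kcal/mol for the gap by which the 2-pyridyl member would lie below the other, both barriers taken in electronic energy above the reactant at its lowest located minimum at ωB97M-V/def2-TZVP//B3LYP-D3(BJ)/def2-SVP in the gas phase, came out 7.8 kcal/mol too large. Set side by side, the barrier in electronic energy above the reactant at its lowest located minimum at ωB97M-V/def2-TZVP//B3LYP-D3(BJ)/def2-SVP in the gas phase of the acetoxymethyl member lies 3.8 kcal/mol below that of the 2-pyridyl member.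

Now we look at each member's transition state, one bond at a time. Bond orders are Wiberg bond orders in the IAO basis, at B3LYP-D3(BJ)/def2-SVP. The varied group stands on C3, and the bond to ask about next is C3-C6. The share of its change in bond order that C3-C6 has made at the transition state of the acetoxymethyl member, 30%, is smaller than that at the transition state of the 2-pyridyl member, 37%. We turn to C1-O8, on the far side of the ring. The two members are about the same in the mean share of their change in bond order that the two breaking bonds have made and the share of its change in bond order that C1-O8 has made, all at the transition state. Within each member, at the transition state of the 2-pyridyl member, C1-O8 is further along than C3-C6, and C1-O8 is further along than C3-C6 at the transition state of the acetoxymethyl member.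

How evenly do the two breaking bonds change? The synchronicity at the transition state of the 2-pyridyl member, 0.60, is larger than that at the transition state of the acetoxymethyl member, 0.50.

Where does each step end? The reaction energy in electronic energy between the separate, relaxed molecules of the two sides at ωB97M-V/def2-TZVP//B3LYP-D3(BJ)/def2-SVP in the gas phase for the 2-pyridyl member, 26.1 kcal/mol, is lower than that for the acetoxymethyl member, 30.2 kcal/mol.

We go back to the two barriers for a final look. The barrier in electronic energy above the reactant at its lowest located minimum at B3LYP-D3(BJ)/def2-SVP in the gas phase for the 2-pyridyl member, 48.2 kcal/mol, is higher than that for the acetoxymethyl member, 45.6 kcal/mol.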